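As drawn, the dipole `[CH2:2]=[NH+:5][CH2-:9]` has nothing but hydrogen on its three chain atoms: C2 and C9 are methylene ends, and N5 between them bears one hydrogen. C2 is joined to N5 by a double bond, and N5 to C9 by a single bond. All the substitution sits on the alkene `C/[CH:1]=[CH:6]\CCC`, where C1 bears a methyl group and C6 a propyl group, the two standing cis across C1-C6. Each alkene carbon also keeps one hydrogen.

The labelled reaction is `[CH2:2]=[NH+:5][CH2-:9].CCC/[CH:6]=[CH:1]\C>>CCC[C@@H:6]1[CH2:9][NH:5][CH2:2][C@@H:1]1C`. C2-C1 forms, and C9-C6 forms, which joins the end carbons of the dipole to the two alkene carbons. C2-N5 drops to a single bond, and C1-C6 drops to a single bond. A ring closes in the product `CCC[C@@H:6]1[CH2:9][NH:5][CH2:2][C@@H:1]1C`: read around it, it runs C6, C9, N5, C2, C1, five atoms, one of them nitrogen.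

Two rival paths start from these molecules, and each makes these two bonds on the way to this product. What separates them is the name of the approach: one is called endo and the other exo, with the methyl group on C1 as the reference group and the dipole's middle atom, N5, as the landmark.

From the structures alone, the forecaster reasoned that neither molecule offered any electronic reason to favour the endo arrangement. The forecaster pictured the methyl and propyl groups over the nitrogen and its hydrogen in the endo arrangement; it pictured them turned outward into open space in the exo arrangement. The forecaster thought that the outward arrangement would make for the easier approach. The forecaster expected that the exo path would have the lower barrier.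

The setting, unless another is named: electronic energy, ωB97M-V/def2-TZVP//B3LYP-D3(BJ)/def2-SVP, the gas phase, with a barrier measured from the separated molecules. On the barriers of the two paths: the blind forecast that the exo path would have the lower barrier does not hold: the barrier in electronic energy above the separated molecules at ωB97M-V/def2-TZVP//B3LYP-D3(BJ)/def2-SVP in the gas phase on the exo path, 2.3 kcal/mol, and that on the endo path, 3.2 kcal/mol, are about the same.

The discussion now moves to the forming bonds themselves, C2-C1 and C9-C6. Progress along each can be read from its distance and from its bond order, and the bond orders are of Wiberg's kind, in the IAO basis, at B3LYP-D3(BJ)/def2-SVP. The exo transition state holds the reacting atoms in a ring of five atoms, and C2-C1 at the exo transition state, 2.48 Å, and C9-C6, 2.48 Å, are about the same. In terms of progress, at the exo transition state, C2-C1 and C9-C6 are about equally far along. On the endo path the ring of reacting atoms again counts five atoms, and C2-C1 at the endo transition state, 2.47 Å, and C9-C6, 2.47 Å, are about the same. Here too the progress of the two bonds can be compared: C9-C6 and C2-C1 are about equally far along at the endo transition state.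

How far along the path do these transition states stand? The transition state is early in both paths. Set side by side, the two paths are about the same in the C2-C1 distance, the C9-C6 distance, the mean share of their change in bond order that the two forming bonds have made and the synchronicity, all at the transition state.

With both transition states in view, the gap between the barriers comes next: the barrier in electronic energy above the separated molecules at ωB97M-V/def2-TZVP//B3LYP-D3(BJ)/def2-SVP in the gas phase of the endo path and that of the exo path lie 0.9 kcal/mol apart, which counts as about the same. On the choice between the paths, the exo path and the endo path lie too close to name a winner.

Both paths end in the drawn product, and the reaction energy in electronic energy between the separate, relaxed molecules of the two sides at ωB97M-V/def2-TZVP//B3LYP-D3(BJ)/def2-SVP in the gas phase on the exo path, -71.3 kcal/mol, and that on the endo path, -71.7 kcal/mol, are about the same. One pair of barriers remains: the barrier in electronic energy above the separated molecules at B3LYP-D3(BJ)/def2-SVP in the gas phase on the exo path, 0.2 kcal/mol, and that on the endo path, 0.8 kcal/mol, are about the same.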